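`C[C:7](=[O:6])[CH:5]=[C:3]=[O:1].C[Si](C)(C)C[CH:2]=[O:10]`

A methyl group on C7, one hydrogen on C5 and a trimethylsilylmethyl group on C2 are what stand beside the reacting atoms in `C[C:7](=[O:6])[CH:5]=[C:3]=[O:1].C[Si](C)(C)C[CH:2]=[O:10]>>C[Si](C)(C)C[C@H:2]1[O:6][C:7](C)=[CH:5][C:3](=[O:1])[O:10]1`. The step drawn here, read from left to right, is a [4+2] cycloaddition of an alpha-oxoketene with a carbonyl compound to a 1,3-dioxin-4-one.

What is each molecule? In the ketene, O1 is double-bonded to C3, C3 is double-bonded to C5, C5 is single-bonded to C7, and C7 is double-bonded to O6. C3 carries no atom beyond O1 and C5, and the acetyl group on C5 is made up of C7, O6 and the methyl group. The aldehyde has C2 double-bonded to O10. C2 carries one hydrogen and a methylene group, and that methylene group is joined to a silicon with three methyl groups.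

Which bonds are new? Two bonds form between the molecules. O6-C2 joins the acetyl oxygen to the aldehyde carbon, and C3-O10 joins the ketene carbon to the aldehyde oxygen.

What becomes of the bonds already there? C7-C5 rises to a double bond. O6-C7 drops to a single bond. C5-C3 drops to a single bond. C2-O10 drops to a single bond. C3-O1 is drawn double on both sides of the arrow.

What is new in the product? It holds a six-membered ring of C2, O6, C7, C5, C3 and O10. C2 now bears two ring oxygens, its hydrogen and the trimethylsilylmethyl group, and it is a stereocentre as drawn. C3 bears O1 and O10, and C7 bears O6, its methyl group and the double bond to C5.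

Counted from the complex of the two partners: electronic energies, gas phase, geometries from B3LYP-D3(BJ)/def2-SVP throughout. At B3LYP-D3(BJ)/def2-SVP the saddle point lies 6.2 kcal/mol below the separated molecules and above the complex to which they first bind, 10.0 kcal/mol below them: the barriers here count from that complex. The depth of the complex is no sharp number here: in a double-zeta basis close partners borrow each other's basis functions, and that lowers both the complex and the transition state by a few kcal/mol against the separated molecules.

This step's barrier is 3.8 kcal/mol at B3LYP-D3(BJ)/def2-SVP and 5.9 kcal/mol at B3LYP-D3(BJ)/def2-TZVP: it moves by +2.1 kcal/mol. Eight of ten of the 248 steps of its class computed alike show a move between +0.8 kcal/mol and +2.4 kcal/mol, with a median of +1.7 kcal/mol: this step lies inside that span. The barrier at B3LYP-D3(BJ)/def2-SVP with the class's median added came within 0.9 kcal/mol of the barrier at B3LYP-D3(BJ)/def2-TZVP in eight of ten or more of these steps: allow for as much on a next step of the class. For this step too the sum came within the allowance: 5.5 kcal/mol, 0.4 kcal/mol from its barrier at B3LYP-D3(BJ)/def2-TZVP; without the median added the miss is 2.1 kcal/mol; this step is one of the 248 steps counted.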